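The bonds to be made and broken stand in the labelled reaction `C/[N+:8]([CH2-:3])=[CH:2]\C#N.C[C:4]#[C:9]CO>>C[N:8]1[CH2:3][C:4](C)=[C:9](CO)[C@@H:2]1C#N`. The step drawn here, read from left to right, is a 1,3-dipolar cycloaddition of an azomethine ylide to an alkyne. Two bonds have to form, C2-C9 and C3-C4, both between carbon atoms, and each joins one end of the ylide to one end of the alkyne. The ylide `[CH2-:3]/[N+:8](C)=[CH:2]/C#N` is an open chain of three heavy atoms, C3, N8 and C2. N8 is the middle atom: it bears a methyl group and a formal positive charge, and it is drawn with a double bond to C2. C3 is a methylene end with two hydrogens and a formal negative charge. C2 is the other end; it bears one hydrogen and the cyano group. The alkyne `C[C:4]#[C:9]CO` offers C4 and C9, joined by the triple bond. C4 carries a methyl group and C9 a hydroxymethyl group, and neither alkyne carbon bears a hydrogen. By the labels, the methylene end C3 meets the methyl-bearing C4, and the cyano-bearing C2 meets the hydroxymethyl-bearing C9. The triple bond C9-C4 drops to a double bond in the same step, and the double bond C2-N8 drops to a single bond. Every atom of both reactants stays in the product `C[C:4]1=[C:9](CO)[C@H:2](C#N)[N:8](C)[CH2:3]1`. New in it is a five-membered ring of N8, C3, C4, C9 and C2, which holds the double bond between C4 and C9 and carries neither formal charge. C2 is now a stereocentre, drawn with one configuration, with its hydrogen and cyano group. Geometries from B3LYP-D3(BJ)/def2-SVP; on them electronic energies in the gas phase, barriers from the complex of the two partners. The two molecules first bind to a complex that lies 6.5 kcal/mol below them at B3LYP-D3(BJ)/def2-SVP; from the separated molecules the saddle point stands at 0.6 kcal/mol: the barriers here count from the complex, where the climb starts. The depth of the complex is no sharp number here: in a double-zeta basis close partners borrow each other's basis functions, and that lowers both the complex and the transition state by a few kcal/mol against the separated molecules. From B3LYP-D3(BJ)/def2-SVP to ωB97M-V/def2-TZVP this step's barrier goes from 7.1 kcal/mol to 8.2 kcal/mol: by +1.1 kcal/mol. Its class, 137 steps computed alike, has a median of +1.1 kcal/mol for that change, with eight of ten from 0.0 kcal/mol to +1.7 kcal/mol: this step lies inside that span. The barrier at B3LYP-D3(BJ)/def2-SVP with the class's median added came within 1.1 kcal/mol of the barrier at ωB97M-V/def2-TZVP in eight of ten or more of these steps: allow for as much on a next step of the class. For this step the sum is 8.2 kcal/mol and the barrier at ωB97M-V/def2-TZVP 8.2 kcal/mol: 0.0 kcal/mol apart, within the allowance; without the median added the miss is 1.1 kcal/mol; this step is one of the 137 steps counted.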